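Nitrone plus aryl alkyne, two ways to close the ring. Start with the drawing. In `CC[N+:3](=[CH2:4])[O-:5]` an ethyl group sits on N3, C4 is a bare methylene end, and O5 is the other terminus, bonded to N3. In `COc1cccc([C:1]#[CH:6])c1` C1 carries an aryl ring with a meta methoxy group, and C6 carries a bare hydrogen. So each partner brings two reacting ends, and they can pair up in two ways.

One pairing joins C4 to C6 and O5 to C1, the path named substituted carbon at oxygen: `CC[N+:3](=[CH2:4])[O-:5].COc1cccc([C:1]#[CH:6])c1>>CC[N:3]1[CH2:4][CH:6]=[C:1](c2cccc(OC)c2)[O:5]1`. The other joins C4 to C1 and O5 to C6, the path named substituted carbon at carbon: `CC[N+:3](=[CH2:4])[O-:5].COc1cccc([C:1]#[CH:6])c1>>CC[N:3]1[CH2:4][C:1](c2cccc(OC)c2)=[CH:6][O:5]1`. On each path two bonds form, and C4-N3 drops to a single bond. Both products are five-membered rings with N3 and O5 still bonded and with C1 and C6 joined by a double bond. The difference lies in the neighbour of the aryl-bearing C1: O5 in one ring, C4 in the other.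

What would one expect from the structures alone? The forecaster reasoned that the meta methoxy group would be too remote to push or pull strongly. It thought that the aryl group would polarise the triple bond and give C6 the larger frontier coefficient. The forecaster argued that C4 would be the electrophilic end of the dipole and that the alkyne would donate into it. That pairing should put C4 on C6 and O5 on C1. The forecaster reasoned that on the other path the aryl ring would sit near the ethyl group on N3. The forecaster expected that the substituted carbon at oxygen path would have the lower barrier. It thought that an unsubstituted C4 would keep the gap clear but not large.

The setting, unless another is named: electronic energy, ωB97M-V/def2-TZVP//B3LYP-D3(BJ)/def2-SVP, the gas phase, with a barrier measured from the separated molecules. The blind forecast that the substituted carbon at oxygen path would have the lower barrier holds: the barrier in electronic energy above the separated molecules at ωB97M-V/def2-TZVP//B3LYP-D3(BJ)/def2-SVP in the gas phase on the substituted carbon at carbon path, 14.1 kcal/mol, is higher than that on the substituted carbon at oxygen path, 12.4 kcal/mol. As for the size of the gap, the blind forecast of 2.0 kcal/mol for the gap by which the substituted carbon at oxygen path would lie below the other, both barriers taken in electronic energy above the separated molecules at ωB97M-V/def2-TZVP//B3LYP-D3(BJ)/def2-SVP in the gas phase, came out 0.3 kcal/mol too large, which counts as a hit.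

The calculation finds that the substituted carbon at oxygen path is favoured over the substituted carbon at carbon path, of the paths computed. Between the two, the barrier in electronic energy above the separated molecules at ωB97M-V/def2-TZVP//B3LYP-D3(BJ)/def2-SVP in the gas phase of the substituted carbon at oxygen path lies 1.7 kcal/mol below that of the substituted carbon at carbon path.

Now the two transition states, each with its ring of five reacting atoms. Charges are IAO charges and bond orders are Wiberg bond orders in the IAO basis, at B3LYP-D3(BJ)/def2-SVP. Bond by bond, C4-C6 stands at 37% of its change in bond order at the transition state of the substituted carbon at oxygen path, and O5-C1 stands at 24% of its change in bond order. Turning to the other path, C4-C1 stands at 31% of its change in bond order at the transition state of the substituted carbon at carbon path, and O5-C6 stands at 34% of its change in bond order. O5-C6 and C4-C1 are about equally far along at the transition state of the substituted carbon at carbon path. Placed on the whole reaction coordinate, the transition state is early in both paths.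

Then the charges, beginning with the nitrone ends: the charge on C4 at the transition state of the substituted carbon at carbon path, -0.18 e, and that at the transition state of the substituted carbon at oxygen path, -0.19 e, are about the same, and the charge on O5 at the transition state of the substituted carbon at carbon path, -0.41 e, is more positive than that at the transition state of the substituted carbon at oxygen path, -0.45 e. The alkyne carbons come next, with -0.26 e on C6 at the transition state of the substituted carbon at oxygen path and 0.02 e on C1. The other path has -0.10 e on C1 at the transition state of the substituted carbon at carbon path and -0.13 e on C6.

For the products, the reaction energy in electronic energy between the separate, relaxed molecules of the two sides at ωB97M-V/def2-TZVP//B3LYP-D3(BJ)/def2-SVP in the gas phase on the substituted carbon at carbon path, -49.3 kcal/mol, is higher than that on the substituted carbon at oxygen path, -51.0 kcal/mol. Finally, the barrier in electronic energy above the separated molecules at B3LYP-D3(BJ)/def2-SVP in the gas phase on the substituted carbon at oxygen path, 6.9 kcal/mol, is lower than that on the substituted carbon at carbon path, 9.5 kcal/mol.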